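`c1[c:7]([Cl:2])c2c(cn(C)c2cc1)/C=C1/C(c2snnc2C)=NNC1=O.c1c[n-:6]cc1`

The forecaster judged C7 poorly activated on seeing `c1[c:7]([Cl:2])c2c(cn(C)c2cc1)/C=C1/C(c2snnc2C)=NNC1=O.c1c[n-:6]cc1>>c1(snnc1C)C1/C(=C/c2cn(C)c3c2[c:7](ccc3)-[n:6]2cccc2)C(=O)NN=1.[Cl-:2]`. As drawn, the step is an attack of an anion on an aromatic carbon that bears a halogen. What can be read off the drawing? The pyrrolide carries its negative charge on N6, and C7 of the substrate bears Cl2. One bond forms, C7-N6, and one breaks, C7-Cl2.

What did the forecaster make of the groups around C7? The forecaster reasoned that the ring nitrogen of the indole would feed electron density into the benzo ring. The forecaster judged the lactam and hydrazone unit a real acceptor. It reasoned that attachment through the five-membered ring would let that unit help only indirectly. The forecaster expected pyrrolide to be a fairly weak nucleophile for an anion, so its attack should cost energy. The forecaster assumed that the bound partners would have to give up part of their contact to let N6 reach C7. The forecaster pictured a saddle point with the entering and the leaving group both outside the normal bonding range. It expected C7-N6 to be noticeably longer than the final bond and C7-Cl2 to be clearly stretched. The forecaster inferred one figure for the barrier and one length for each of the two bonds.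

What has to be known first? The height of the barrier. Any height needs a convention: barriers count from the complex of the two partners, as gas-phase electronic energy, unless said otherwise. Structures and energies were produced by OrbMol v2, which is a neural network potential. The calculation yields a barrier of 18.6 kcal/mol. The blind guess of 26.0 kcal/mol for the barrier was 7.4 kcal/mol too high. A single starting conformer underlies the barrier.

How do the two sides of the step compare in energy? The step comes with a -31.3 kcal/mol reaction energy from the first minimum to the last, with the products together as one complex.

The next thing to ask is where the entering and leaving atoms sit around C7 in the transition state, and how much bonding each distance carries. One definition comes first: GFN2-xTB yielded charges and Wiberg bond orders. Take the forming bond. The optimised saddle point shows C7-N6 measuring 1.98 Å in the transition structure. The guess of 1.84 Å for C7-N6 lay 0.14 Å too short. How much bonding goes with that distance? The same structure has C7-N6 with a bond order of 0.40. And what does the finished bond look like? The product shows C7-N6 at 1.42 Å at the end of the path.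

The breaking bond needs the same checks, and here the reactant supplies the reference. The reactant shows C7-Cl2 measuring 1.74 Å at the reactant end of the path. The saddle point has C7-Cl2 with a bond order of 0.89 in the transition state and a C7-Cl2 distance of 1.80 Å at the saddle point. The guess of 2.12 Å for C7-Cl2 was 0.32 Å too long. The potential stands in for ωB97M-V/def2-TZVPD. One shift fitted to DFT on like steps lowered the energy of the saddle point by three tenths of a kcal/mol.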